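`C/[N:6]=[C:9](\C1CC1)[N-:4][N+:2]#[C:8]c1ccncc1`

A: One bond has to be made, C8-N6, and none has to be broken, as drawn in `C/[N:6]=[C:9](\C1CC1)[N-:4][N+:2]#[C:8]c1ccncc1>>C[n:6]1[c:9](C2CC2)[n:4][n:2][c:8]1-c1ccncc1`. As drawn, from left to right, this step is a ring closure of an N-imidoyl nitrile imine to a 4H-1,2,4-triazole.

B: What about the bonds around it? C8-N2 is drawn triple on the left, C9-N6 double and N4-C9 single.

A: On the right all three stand in the new ring, with N6 and C8 joined. The pyridine ring stays on C8, the cyclopropyl group on C9 and the methyl group on N6.

B: How high is the saddle point on the way to that ring? And which number do we quote when the kind of energy or the level of theory changes?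

A: For a start, unless something else is named, barriers are counted from the reactant at its lowest located minimum and given in electronic energy, in the gas phase, at ωB97M-V/def2-TZVP//B3LYP-D3(BJ)/def2-SVP. The step has a barrier of 4.0 kcal/mol at ωB97M-V/def2-TZVP//B3LYP-D3(BJ)/def2-SVP in the gas phase, in electronic energy, above the reactant at its lowest located minimum.

B: Now add the vibrations, one term at a time. What comes with the zero-point energy?

A: The calculation arrives at a barrier of 3.6 kcal/mol at ωB97M-V/def2-TZVP//B3LYP-D3(BJ)/def2-SVP in the gas phase, in electronic energy with zero-point energy, above the reactant at its lowest located minimum.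

B: And the enthalpy?

A: The enthalpy of activation is the enthalpy of the saddle point minus that of the reactant: electronic energy with zero-point energy, thermal energy and the pressure-volume term. For this step we get a barrier of 3.1 kcal/mol at ωB97M-V/def2-TZVP//B3LYP-D3(BJ)/def2-SVP in the gas phase, in enthalpy, above the reactant at its lowest located minimum.

B: Free energy next, with plain harmonic modes?

A: That route ends at a barrier of 4.6 kcal/mol at ωB97M-V/def2-TZVP//B3LYP-D3(BJ)/def2-SVP in the gas phase, in free energy (harmonic, 1 atm), above the reactant at its lowest located minimum.

B: What if the low modes are treated differently?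

A: Treating them after Grimme yields a barrier of 4.3 kcal/mol at ωB97M-V/def2-TZVP//B3LYP-D3(BJ)/def2-SVP in the gas phase, in free energy (low modes after Grimme, 1 atm), above the reactant at its lowest located minimum.

B: Then there is the standard state. What do the two treatments give with the other one?

A: The harmonic treatment has a barrier of 4.6 kcal/mol at ωB97M-V/def2-TZVP//B3LYP-D3(BJ)/def2-SVP in the gas phase, in free energy (harmonic, 1 M), above the reactant at its lowest located minimum, and the Grimme treatment has a barrier of 4.3 kcal/mol at ωB97M-V/def2-TZVP//B3LYP-D3(BJ)/def2-SVP in the gas phase, in free energy (low modes after Grimme, 1 M), above the reactant at its lowest located minimum.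

B: Now return to electronic energy, leave the structures alone and change the level. What do the four levels give?

A: Keeping the structures of the saddle point and of the minima on both sides as B3LYP-D3(BJ)/def2-SVP gave them, the barrier in electronic energy above the reactant at its lowest located minimum in the gas phase is 4.1 kcal/mol at B3LYP-D3(BJ)/def2-SVP, 5.6 kcal/mol at M06-2X/6-311+G(d,p), 4.8 kcal/mol at ωB97X-D/def2-TZVP and 4.0 kcal/mol at ωB97M-V/def2-TZVP.

B: What is the shift against the level of the geometries?

A: From B3LYP-D3(BJ)/def2-SVP to M06-2X/6-311+G(d,p)//B3LYP-D3(BJ)/def2-SVP the barrier, counted from the reactant at its lowest located minimum, rises by 1.5 kcal/mol; both barriers are in electronic energy in the gas phase.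

B: And for the remaining functional?

A: From B3LYP-D3(BJ)/def2-SVP to ωB97X-D/def2-TZVP//B3LYP-D3(BJ)/def2-SVP the barrier, counted from the reactant at its lowest located minimum, moves by 0.7 kcal/mol: the two values count as about the same; both barriers are in electronic energy in the gas phase.

B: Where does the step lead?

A: The step shows a -55.3 kcal/mol reaction energy at B3LYP-D3(BJ)/def2-SVP in the gas phase, in electronic energy, between the minima at the two ends of the path. The step has a -64.5 kcal/mol reaction energy at ωB97M-V/def2-TZVP//B3LYP-D3(BJ)/def2-SVP in the gas phase, in electronic energy, between the minima at the two ends of the path.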